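Both reactants carry a trifluoromethyl group directly on a reacting carbon. One reactant, `FC(F)(F)[C:8]#[N+:6][S-:5]`, has this group on C8, and C8 is triply bonded to N6. N6 holds S5 at the end of the chain, with a formal positive charge on N6 and a formal negative charge on S5. The other reactant, `[CH:1]#[C:3]C(F)(F)F`, is a terminal alkyne: C3 bears the trifluoromethyl group, C1 bears the hydrogen, and C3 and C1 are triply bonded.

With its labels, the step as drawn is `FC(F)(F)[C:8]#[N+:6][S-:5].FC(F)(F)[C:3]#[CH:1]>>FC(F)(F)[c:8]1[n:6][s:5][cH:1][c:3]1C(F)(F)F`.

As drawn, from left to right, this step is a 1,3-dipolar cycloaddition of a nitrile sulfide to an alkyne.

The product as drawn is a five-membered ring with no formal charges and with its two trifluoromethyl groups on neighbouring ring carbons. Two bonds form. C8-C3 is a new bond between the two carbons that carry trifluoromethyl groups. S5-C1 is a new bond between the sulfur and the carbon that carries the hydrogen. In the ring, N6 stands between C8 and S5. C8-N6 and C3-C1, both triple in the reactants as drawn, are ring bonds in the product.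

The structures leave three questions open. How high is the barrier? Where on the path does the transition state lie? And do the two new bonds change together or one after the other?

Two conventions apply to what comes next. For the energies, barriers are counted from the complex of the two partners; unless something else is named they are given in electronic energy, in the gas phase, at B3LYP-D3(BJ)/def2-SVP. For the bonds, charges are IAO charges and bond orders are Wiberg bond orders in the IAO basis.

The search starts with the position of the saddle point. The transition state comes at 22% of the stretch of the path in which the bonds change, and judged by how far the bond changes have come, the transition state is early. The climb to this saddle point comes out as a 7.8 kcal/mol barrier in electronic energy above the complex of the two partners at B3LYP-D3(BJ)/def2-SVP in the gas phase. Beside it stands a 9.6 kcal/mol barrier in electronic energy above the complex of the two partners at ωB97M-V/def2-TZVP//B3LYP-D3(BJ)/def2-SVP in the gas phase.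

The third question concerns the two new bonds. On their sequence, S5-C1 and C8-C3 are about equally far along at the transition state. Along the path the bonds change in one stage. The same question can be put to the whole path. C8-C3 is half changed at 48% of the stretch of the path in which the bonds change, and S5-C1 is half changed at 50% of that stretch.

The two pairs of atoms to watch along the path are C8 with C3 and S5 with C1. 51% into the stretch of the path in which the bonds change, the electronic energy at B3LYP-D3(BJ)/def2-SVP in the gas phase stands at 7.6 kcal/mol below the complex of the two partners; C8-C3 is 1.96 Å long (bond order 0.68), S5-C1 is 2.45 Å long (0.65).

The same two pairs come up again towards the close of the stretch. 97% into that stretch the energy stands at -72.3 kcal/mol; C8-C3 is 1.50 Å long (bond order 1.16), S5-C1 is 1.85 Å long (1.15). The point at 97% of that stretch is not the path's end: its energy stands 16.2 kcal/mol above the minimum at the product end of the path. The calculation gives a reaction energy of -88.5 kcal/mol in electronic energy between the minima at the two ends of the path at B3LYP-D3(BJ)/def2-SVP in the gas phase. With the geometries unchanged, a better level, ωB97M-V/def2-TZVP, gives this step a reaction energy of -97.9 kcal/mol.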